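How high is the barrier when gold offers its alkyne to a neighbouring amino group? The step is drawn here: `[Au+:9]<-1(<-[C:8](C)#[C:5]1c1cc(cc(c1[NH2:4])C(CCNC(C1CCC1)=[O:7])=[O:6])OC)<-[P:2](C)(C(C)(C)C)C(C)(C)C>>[Au:9]([C:5]1=[C:8](C)[NH2+:4]c2c(cc(cc12)OC)C(=[O:6])CCNC(C1CCC1)=[O:7])<-[P:2](C(C)(C)C)(C(C)(C)C)C`. The step is the attack of an ortho heteroatom on an aryl alkyne bound to gold. In the starting complex Au9 carries di-tert-butylmethylphosphine, and it also holds the alkyne side-on through C5 and C8. C5 sits on a benzene ring, and C8 carries a methyl group. Next to the ring carbon bearing C5 stands the amino nitrogen N4 with H4a and H4b, and beside that the ketone with O6, whose chain runs through an amide with O7 to a cyclobutane ring; a methoxy group sits elsewhere on the benzene ring. As the drawing has it, C8-N4 forms while Au9-C8 breaks. The new ring at the end is five-membered, with C5, C8, N4 and two benzene carbons, and Au9 stays on C5. Both geometries and energies come from OrbMol v2, a neural network potential. The system is a singly charged cation, taken without a counterion.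

The forecaster had the structures, the type of step, the method and a remark on the start, but no number. The forecaster reasoned that the bulky, strongly donating phosphine made the gold fragment a somewhat weaker electrophile but helped the side-on alkyne slip toward C5. That slip seemed necessary, for N4 could reach the far carbon C8 in a five-membered, endo mode only if the alkyne bent strongly, and the methyl group on C8 added some hindrance while helping that carbon carry positive charge. It judged N4 a poor nucleophile, its lone pair conjugated with the ring, drawn on by the ortho ketone and probably engaged in a hydrogen bond to O6. It reasoned that pyramidalising N4 would lose that conjugation, and it expected a moderate barrier and a fairly advanced saddle point, with gold already well on its way toward C5. The forecaster then weighed the new sigma gold-carbon bond and the new ring, which it mistook for aromatic although the tetrahedral N4 rules that out, against charge left on an ammonium nitrogen with no base to take a proton. It judged that the acidic hydrogens H4a and H4b could hold strongly to O6, and perhaps to O7 through the flexible chain, and it called the step moderately downhill.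

OrbMol v2 imitates ωB97M-V/def2-TZVPD; a small network taught at that level on similar steps corrected the electronic energies. The electronic energies hold no zero-point energy. Gas-phase electronic energy is meant, measured from the starting minimum. The ring formation has a barrier of 8.9 kcal/mol. The barrier belongs to one initial conformer. The guess for the barrier, 14.0 kcal/mol, came out 5.1 kcal/mol too high. Counted from the start, the final form is 24.6 kcal/mol lower. On the end minus the start the forecaster gave -8.0 kcal/mol, which is 16.6 kcal/mol too high.

The two bonds named in the drawing come next. At the saddle point C8-N4 is 2.42 Å, at the end 1.49 Å. For C8-N4 at the saddle point the guess was 2.00 Å, 0.42 Å too short. Au9-C8 is 2.26 Å at the start, 2.65 Å at the transition state and 3.07 Å at the end. The guess of 2.60 Å for Au9-C8 at the saddle point lay 0.05 Å too short. The other alkyne carbon and the phosphine complete the picture around the metal. At the transition state Au9-C5 is 2.12 Å; it is 2.33 Å at the start and 2.06 Å at the end. C5-C8 is 1.23 Å at the start, 1.25 Å at the transition state and 1.34 Å at the end. The angle Au9-C5-C8 runs from 71° at the start to 101° at the transition state and to 128° at the end. The angle P2-Au9-C5 passes from 172° at the saddle to 178° at the end. The amino hydrogens divide their contacts between the amide oxygen and the ketone oxygen. The contact H4b···O7 moves from 4.0 Å through 2.0 Å in the transition state to 1.7 Å. The contact H4a···O6 moves from 1.9 Å through 2.1 Å in the transition structure to 2.3 Å. Only this step of the cycle was calculated.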